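`[CH:4]#[N+:5][S-:3].CC(=O)O[CH:6]=[C:1](C)C>>CC(=O)O[C@@H:6]1[CH:4]=[N:5][S:3][C:1]1(C)C`

`FC(F)[C:4]#[N+:5][S-:3].CC(=O)O[CH:6]=[C:1](C)C>>CC(=O)O[C@H:6]1[C:4](C(F)F)=[N:5][S:3][C:1]1(C)C`

Taken from left to right as drawn, the one reaction is a 1,3-dipolar cycloaddition of a nitrile sulfide to an alkene and so is the other.

The hydrogen member and the difluoromethyl member share the alkene on the left-hand side: C6 carries a hydrogen and an acetoxy group, bound through its oxygen, C1 carries two methyl groups, and a double bond joins C6 and C1. The partner on that side is a nitrile sulfide, a chain of S3, N5 and C4, with a triple bond between N5 and C4, a positive formal charge on N5 and a negative one on S3. On the right-hand side of each reaction stands a single molecule, a five-membered ring of C1, S3, N5, C4 and C6, and the formal charges are gone. The right-hand side has two bonds that the left-hand side lacks: C4-C6 forms and S3-C1 forms. C4-N5 is a double bond on the right-hand side, and C6-C1 drops to a single bond.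

The one group that is changed sits on C4: a hydrogen in the hydrogen member, a difluoromethyl group in the difluoromethyl member. On the left-hand side it stands on the nitrile carbon, on the right-hand side on the ring carbon between N5 and C6. On both sides it is attached directly to an atom whose bonds change.

The four reaction energies are computed at B3LYP-D3(BJ)/def2-SVP for the gas phase; two reaction energies within 1.0 kcal/mol of each other are too close to call; otherwise the more negative one is named as the lower; reactants and products keep the structures optimised at B3LYP-D3(BJ)/def2-SVP, where their harmonic frequencies are computed as well; both reaction energies are defined alike: the difference between the separate, relaxed molecules of the two sides, with the left-hand side subtracted; in the free energies the temperature is 298.15 K and each molecule is an ideal gas at 1 atm; where two molecules become one, the free motion of two is traded for vibration in one, and the entropy so lost puts the reaction energy in free energy above the electronic one.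

For the reaction energy in electronic energy the calculation returns -43.3 kcal/mol for the hydrogen member and -50.4 kcal/mol for the difluoromethyl member, so that the difluoromethyl member lies 7.1 kcal/mol lower.

The hydrogen member's reaction energy in free energy amounts to -26.2 kcal/mol, the difluoromethyl member's to -32.0 kcal/mol; the difference comes to 5.8 kcal/mol, and the lower value belongs to the difluoromethyl member.

The difluoromethyl member's reaction energy less the hydrogen member's equals the energy of an exchange on paper, in which the difluoromethyl member's reaction runs forwards and the hydrogen member's backwards.

The step from electronic energy to free energy changes the reaction energy of the hydrogen member by +17.1 kcal/mol and that of the difluoromethyl member by +18.4 kcal/mol; the difference was -7.1 kcal/mol and becomes -5.8 kcal/mol: a change of 1.3 kcal/mol.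

In this class, where 1,131 pairs of 621 reactions are counted, 0.7 kcal/mol is the median size of a difference's change, 17.4 kcal/mol that of a reaction energy's shift; in eight pairs out of ten the change is 1.4 kcal/mol or less; a lower member is named in electronic energy in 879 pairs; in free energy that member stays lower in 802, gives way in none, and the call is too close in 77; this pair is part of that count.

In the case of one more pair from this class, take the difference as it stands in electronic energy and use that value in free energy: eight pairs out of ten stay within 1.4 kcal/mol; the lower member stays the lower in 802 of 879 pairs that can be ranked; single reaction energies are shifted at least twice as much, 17.4 kcal/mol against 0.7 kcal/mol in the median; the counts compare one setting with the other and give no verdict on the harmonic treatment.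

This pair: a change of 1.3 kcal/mol in the difference, within the 1.4 kcal/mol that covers eight pairs in ten; the difluoromethyl member stays the lower member, in electronic energy and in free energy.

How often such an estimate holds was counted on some computed cases of the class; for further cases it may hold less often.

With the geometries unchanged, a better level, ωB97M-V/def2-TZVP, gives electronic reaction energies of -51.1 kcal/mol for the hydrogen member and -58.9 kcal/mol for the difluoromethyl member.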